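In `O=[C:3]1[N:7](CCC(F)F)[C:9](=O)[N:8]1CCC(F)F>>O=[C:3]=[N:7]CCC(F)F.O=[C:9]=[N:8]CCC(F)F`, two ring bonds have to break: does one of them run ahead of the other?

The step drawn here, read from left to right, is an uncatalysed cycloreversion of an isocyanate dimer (a 1,3-diazetidine-2,4-dione), computed in the gas phase.

The reactant is a four-membered ring in which nitrogen and carbon alternate. N7 and N8 each carry a side chain of two methylene units ending in a difluoromethyl group, and C3 and C9 each carry a carbonyl oxygen. Two bonds break, N7-C9 and C3-N8, and they lie opposite each other in the ring. N7-C3 and N8-C9 remain, and each rises to a double bond, which leaves two molecules that are identical as drawn. The drawing gives neither breaking bond any distinction. The optimised reactant has N7-C9 measuring 1.42 Å at the reactant end of the path and C3-N8 measuring 1.42 Å.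

Do these two bonds stretch in unison on the way to the saddle point? How far has each come there, and where between reactant and products does that point lie?

The transition state has lengths of 1.67 Å for N7-C9 and 2.37 Å for C3-N8 at the transition state. By bond order is meant the Wiberg bond order in the IAO basis, by charge the IAO charge, at B3LYP-D3(BJ)/def2-SVP. The calculation assigns N7-C9 with a bond order of 0.57 at the transition state and C3-N8 with a bond order of 0.11. The two remaining ring bonds stand at N7-C3 with a bond order of 1.57 and N8-C9 with a bond order of 1.58. In terms of progress, N7-C9 has covered 44% of the way to its product bond order, while C3-N8 has covered 89% of the way to its product bond order. Along the path N7-C9 lags behind C3-N8. The saddle point has a synchronicity of 0.66 at the transition state. Along the path the bonds change in one stage, and the saddle point is late.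

Which end of the stretched C3-N8 bond takes up charge? At one end stand N8 with a charge of -0.26 e at the reactant end of the path and N8 with a charge of -0.47 e at the transition state. At the other end stand C3 with a charge of 0.52 e at the reactant end of the path and C3 with a charge of 0.60 e at the transition state.

How high is the climb to this point, and where does the step end? The setting, unless another is named: electronic energy, ωB97M-V/def2-TZVP//B3LYP-D3(BJ)/def2-SVP, the gas phase, with a barrier measured from the reactant at its lowest located minimum. The calculation places the saddle point at a 35.1 kcal/mol barrier above the reactant at its lowest located minimum, in electronic energy at ωB97M-V/def2-TZVP//B3LYP-D3(BJ)/def2-SVP in the gas phase. The step ends with a 15.3 kcal/mol reaction energy between the separate, relaxed molecules of the two sides, in electronic energy at ωB97M-V/def2-TZVP//B3LYP-D3(BJ)/def2-SVP in the gas phase.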